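`C[N:8]=[N+:5]=[N-:3].CS(=O)(=O)[C:4](C)=[CH2:7]>>CS(=O)(=O)[C@:4]1(C)[N:3]=[N:5][N:8](C)[CH2:7]1`

`C[N:8]=[N+:5]=[N-:3].C[C:4](C=O)=[CH2:7]>>C[N:8]1[N:5]=[N:3][C@:4](C)(C=O)[CH2:7]1`

One class holds both reactions shown: taken from left to right as drawn, either one is a 1,3-dipolar cycloaddition of an azide to an alkene.

The methylsulfonyl member and the formyl member share one left-hand molecule, the azide `C[N:8]=[N+:5]=[N-:3]`, in which N8 carries a methyl group, N5 is the central nitrogen and N3 the terminal one. The second molecule on the left is an alkene in each case: a methylene carbon, C7, double-bonded to C4, which carries a methyl group. It is `[CH2:7]=[C:4](C)S(C)(=O)=O` in the methylsulfonyl member and `[CH2:7]=[C:4](C)C=O` in the formyl member. Each right-hand side is a single molecule with a five-membered ring of N8, N5, N3, C4 and C7: `C[N:8]1[CH2:7][C@:4](C)(S(C)(=O)=O)[N:3]=[N:5]1` for the methylsulfonyl member and `C[N:8]1[CH2:7][C@@:4](C)(C=O)[N:3]=[N:5]1` for the formyl member. Two bonds stand on the right that are absent on the left: N8-C7 and N3-C4 form. C7-C4 drops to a single bond, and N8-N5 drops to a single bond. The formal charges on N5 and N3 are gone from the ring. The one group changed is the group on C4: methylsulfonyl in the methylsulfonyl member, formyl in the formyl member. On the left-hand side it sits directly on C4, an alkene carbon; on the right-hand side it sits directly on C4, a ring carbon bonded to N3.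

Both reaction energies are defined alike: the difference between the separate, relaxed molecules of the two sides, with the left-hand side subtracted; the four reaction energies are electronic energies, computed for the gas phase; reaction energies are ranked with their signs, the more negative being the lower, and not ranked at 1.0 kcal/mol or less apart; the same structures, those optimised at B3LYP-D3(BJ)/def2-SVP, are used at both levels.

The methylsulfonyl member has a reaction energy of -30.0 kcal/mol at M06-2X/def2-TZVP, the formyl member one of -24.4 kcal/mol: a difference of 5.6 kcal/mol, and the methylsulfonyl member lies lower.

Taken at ωB97M-V/def2-TZVP, the reaction energy is -33.2 kcal/mol in the methylsulfonyl member's case and -27.7 kcal/mol in the formyl member's: a difference of 5.5 kcal/mol, and the methylsulfonyl member lies lower.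

On paper, the formyl member's reaction forwards and the methylsulfonyl member's backwards add up to an exchange, whose energy is the formyl member's reaction energy less the methylsulfonyl member's.

The shifts from M06-2X/def2-TZVP to ωB97M-V/def2-TZVP are -3.2 kcal/mol (the methylsulfonyl member) and -3.3 kcal/mol (the formyl member); the difference between the two changes by 0.1 kcal/mol, from +5.6 kcal/mol to +5.5 kcal/mol.

In this class, where 837 pairs of 758 reactions are counted, a reaction energy shifts by 3.3 kcal/mol in the median, a difference by 0.2 kcal/mol (sizes only); eight in ten differences change by 0.4 kcal/mol at most; 538 pairs can be ranked at M06-2X/def2-TZVP, and at ωB97M-V/def2-TZVP the ranking is unchanged in 514, reversed in none and lost, as too close, in 24; the pairs counted for the class include this pair.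

On a further pair from this class, the difference at M06-2X/def2-TZVP is kept as the estimate at ωB97M-V/def2-TZVP, with 0.4 kcal/mol either way covering eight cases out of ten; the lower member stays the lower in 514 of 538 pairs that can be ranked; for a single reaction energy the median shift is 3.3 kcal/mol: at least twice a difference's 0.2 kcal/mol; what is measured is the change of level, not the error of either level.

In this pair the difference changes by 0.1 kcal/mol, within the rule's 0.4 kcal/mol; the ranking is the same both times: the methylsulfonyl member lies lower at M06-2X/def2-TZVP and at ωB97M-V/def2-TZVP.

How often such an estimate holds was counted on some computed cases of the class; for further cases it may hold less often.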